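The reactant `N#Cc1ccc(/[N:1]=[CH:9]/[O:7][c:3]2ccccc2)cc1` carries a para-cyanophenyl ring on N1 and a plain phenyl ring, attached through C3, on O7. Between N1 and O7 stands C9, whose one further substituent is a hydrogen. The product is `N#Cc1ccc([N:1]([CH:9]=[O:7])[c:3]2ccccc2)cc1`. The step drawn here, read from left to right, is a Chapman rearrangement.

What kind of molecule stands on each side? The left side is an aryl imidate of formic acid: C9 is the carbon of a carbon-nitrogen double bond and also bears the aryloxy oxygen O7. The right side is a formamide: C9 is a formyl carbon, and N1 is an amide nitrogen that bears two aryl rings.

What flanks the ring carbon at the reacting centre? C3 is the ipso carbon of the phenyl ring, and its two ortho neighbours each carry a hydrogen. The two ortho positions beside N1 on the other ring carry hydrogens as well.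

Which bonds are new on the product side, and which are gone? C3-N1 forms, and C3-O7 breaks: C3 passes from O7 to N1.

What becomes of the chain N1, C9, O7? C9-N1 drops to a single bond, and O7-C9 rises to a double bond. N1 goes from two neighbours to three, and O7 goes from two neighbours to one.

How do the two sides relate as formulas? They are isomers, and neither carries a formal charge.

By reaction energy is meant the difference between the reactant and the product, each at its lowest located minimum; one set of geometries, optimised at B3LYP-D3(BJ)/def2-SVP, serves both levels; the energies are electronic, in the gas phase. This step's reaction energy reads -14.3 kcal/mol at B3LYP/def2-SVP and -17.6 kcal/mol at B3LYP-D3(BJ)/def2-SVP, a shift of -3.3 kcal/mol. Over 151 counted steps of this class, the median shift is -2.4 kcal/mol and eight of ten fall between -3.4 kcal/mol and -1.7 kcal/mol; among those counted, this step lies inside that span. For a further step of this class, the class's rule gives its reaction energy at B3LYP-D3(BJ)/def2-SVP as the one at B3LYP/def2-SVP less 2.4 kcal/mol; the margin is 1.0 kcal/mol, that span's farthest reach from its median; such a margin covers the move from one level to the other and says nothing of the error left at the second. Worked on this step, -14.3 kcal/mol less 2.4 kcal/mol makes -16.7 kcal/mol; the calculation at B3LYP-D3(BJ)/def2-SVP has -17.6 kcal/mol; the difference, 0.9 kcal/mol, is inside the margin.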